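The forecaster saw only the structures, the bonds that change, the level, the medium and what was asked; it saw no number of the calculation. So start from the drawing. The step as drawn is `COC(=O)Oc1cccc([C:7]#[N+:4][S-:9])c1.C[CH:1]=[CH2:2]>>COC(=O)Oc1cccc([C:7]2=[N:4][S:9][CH2:2][C@H:1]2C)c1`. As drawn, from left to right, this step is a 1,3-dipolar cycloaddition of a nitrile sulfide to an alkene. Partner A is `COC(=O)Oc1cccc([C:7]#[N+:4][S-:9])c1`, which bears N4, C7 and S9, and partner B is `[CH2:2]=[CH:1]C`, which bears C1 and C2.

Read the two molecules one at a time. Partner A has a benzene ring with two groups set meta to each other. One is an oxygen carrying a methoxycarbonyl group. The other is the chain C7, N4, S9, with C7 attached to the ring. C7 is triple-bonded to N4, N4 carries the plus charge and S9 carries the minus charge. Partner B is a three-carbon alkene. C1 is the alkene carbon with the methyl group and one hydrogen, and C2 is the methylene end.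

The drawing joins C7 to C1 and S9 to C2. Two bonds form, C7-C1 and S9-C2. C1-C2 drops to a single bond, and C7-N4 goes from triple as drawn to double as drawn. The product carries a five-membered ring with one sulfur and one nitrogen in it. Going round that ring, C7 is double-bonded to N4, N4 is bonded to S9, S9 to C2, C2 to C1 and C1 back to C7. The charges drawn on N4 and S9 are gone in the product.

The forecaster reasoned that nitrile sulfides were reactive dipoles. It expected a small orbital gap to the alkene, and it judged that the barrier should be low to moderate. The forecaster judged that the aryl ring would tune the dipole only weakly. It thought conjugation with the ring would raise the barrier slightly. The forecaster thought the size of sulfur would put S9-C2 at a longer distance than C7-C1 in the transition state. The forecaster pictured sulfur reaching out to C2 over a long distance. The forecaster reasoned that the step would trade two pi bonds for two new single bonds. It expected a strongly exothermic step. The forecaster concluded that such a step would have an early transition state, with both new bonds still long.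

Now to the calculation. The path runs in one stage, and the saddle point on that path has a single imaginary frequency of 345i cm-1.

Take the carbon end of the new ring. The optimised structure has C7-C1 measuring 2.28 Å at the transition state. The forecast of 2.25 Å for C7-C1 is 0.03 Å shorter than the calculated value and counts as a hit. Then the sulfur end. There the calculation has S9-C2 measuring 2.72 Å. The forecast of 2.55 Å for S9-C2 is 0.17 Å shorter than the calculated value. To judge those contacts, compare them with the finished bonds. The product carries C7-C1 measuring 1.53 Å at the product end of the path and S9-C2 measuring 1.85 Å. The motion across the saddle point splits between the two contacts. C7-C1 makes up 73% of the stretching of the two forming bonds in the imaginary mode, and S9-C2 makes up 27% of the stretching of the two forming bonds in the imaginary mode.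

Bond orders come next. The bond orders are of Wiberg's kind, in the IAO basis and the charges are IAO charges, at B3LYP-D3(BJ)/def2-SVP. The two new contacts carry a bond order of 0.28 for C7-C1 at the transition state and a bond order of 0.26 for S9-C2. The two old bonds stand at a bond order of 2.11 for C7-N4 and a bond order of 1.66 for C1-C2. In terms of progress, C7-C1 has made 28% of its change in bond order, and S9-C2 has made 27% of its change in bond order. On average the two forming bonds stand at 28% of their change in bond order, and the structure shows a synchronicity of 0.97 at the transition state. The blind forecast that the transition state would be early holds: this is an early transition state.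

That leaves the energies. Barriers are counted from the separated molecules; unless something else is named they are given in electronic energy, in the gas phase, at ωB97M-V/def2-TZVP//B3LYP-D3(BJ)/def2-SVP. On the cost of getting each partner ready, the electronic distortion energy of partner B at B3LYP-D3(BJ)/def2-SVP in the gas phase, 5.9 kcal/mol, is smaller than that of partner A, 15.6 kcal/mol. The contact between them brings an electronic interaction energy of -16.2 kcal/mol between the two distorted partners at the transition state at B3LYP-D3(BJ)/def2-SVP in the gas phase. Among the frontier orbitals, the gap from the HOMO of partner A to the LUMO of partner B at B3LYP-D3(BJ)/def2-SVP, 6.2 eV, is larger than the gap from the HOMO of partner B to the LUMO of partner A at B3LYP-D3(BJ)/def2-SVP, 5.0 eV. The whole step carries a reaction energy of -53.3 kcal/mol in electronic energy between the separate, relaxed molecules of the two sides at ωB97M-V/def2-TZVP//B3LYP-D3(BJ)/def2-SVP in the gas phase.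

Last comes the climb itself. It comes out as a barrier in electronic energy above the separated molecules at B3LYP-D3(BJ)/def2-SVP in the gas phase that comes to 5.2 kcal/mol. Beside it stands a barrier in electronic energy above the separated molecules at ωB97M-V/def2-TZVP//B3LYP-D3(BJ)/def2-SVP in the gas phase that comes to 9.5 kcal/mol. The blind forecast of 12.0 kcal/mol for the barrier in electronic energy above the separated molecules at ωB97M-V/def2-TZVP//B3LYP-D3(BJ)/def2-SVP in the gas phase lies 2.5 kcal/mol over the calculated value.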